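The forecaster had what any chemist has before a calculation: the drawings of the two molecules and the list of bonds that change. It had no number from the calculation. Partner A is `COC(=O)[N+:4](=[O:6])[O-:2]`, which bears O2, N4 and O6, and partner B is `[CH2:1]=[CH:3]OC`, which bears C1 and C3. In partner A, N4 carries O2, O6 and a carbonyl carbon with a methoxy group on it. As drawn, N4 bears a plus charge and O2 a minus charge. In partner B, C1 is the methylene end of the double bond and C3 carries a methoxy group. O6 has to bond to C1, and O2 has to bond to C3. These two new bonds close a five-membered ring made of N4, O6, C1, C3 and O2. C1-C3 drops to a single bond, and O6-N4 drops to a single bond.

The forecaster reasoned that the ester group would pull density away from nitrogen and leave the nitro oxygens electrophilic. It reasoned that the methoxy group would make the alkene electron-rich, with its nucleophilic end at C1. The forecaster expected the filled alkene orbital to donate into the nitro group, so the O6-C1 distance should be clearly the shorter of the two. It judged that the methoxy group could stabilise a lingering positive charge on C3, so O2-C3 could stay the longer contact. The forecaster thought that a nitro group would be a reluctant partner in this kind of ring closure. It reasoned that the ester and methoxy groups should bring that cost down considerably, and it guessed a figure for the barrier above the complex. The forecaster pictured one bond well along and the other still long. It concluded that the transition state would be central.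

Now the calculation itself. What follows is electronic energy at ωB97M-V/def2-TZVP on geometries from B3LYP-D3(BJ)/def2-SVP in the gas phase wherever nothing else is named, with each barrier counted from the complex of the two partners. By bond order is meant the Wiberg bond order in the IAO basis, by charge the IAO charge, at B3LYP-D3(BJ)/def2-SVP. When I read a result like this, I want to know at the outset what lies between the starting pair and the ring. The path runs in one stage, and the saddle point has a single imaginary frequency of 474i cm-1.

Next come the two contacts. At the methylene end the optimised structure has an O6-C1 distance of 1.91 Å at the transition state. The forecast of 2.05 Å for O6-C1 is 0.14 Å longer than the calculated value and counts as a hit. Across the ring the structure has an O2-C3 distance of 2.08 Å, and the forecast of 2.40 Å for O2-C3 is 0.32 Å longer than the calculated value. The finished ring has an O6-C1 distance of 1.43 Å at the product end of the path and an O2-C3 distance of 1.43 Å.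

How far have the new bonds come at the saddle point? The bond order of O2-C3 at the transition state, 0.36, is smaller than that of O6-C1, 0.49. The neighbouring bonds among the reacting atoms carry an O6-N4 bond order of 1.23 at the transition state, a C1-C3 bond order of 1.35 and an N4-O2 bond order of 1.23. O6-C1 has made 52% of its change in bond order, and O2-C3 has made 39% of its change in bond order. The two forming bonds have made 45% of their change in bond order on average. On the look of the saddle point as a whole, the blind forecast that the transition state would be central holds: this is a central transition state.

On the orbitals, the gap from the HOMO of partner A to the LUMO of partner B at B3LYP-D3(BJ)/def2-SVP, 8.9 eV, is larger than the gap from the HOMO of partner B to the LUMO of partner A at B3LYP-D3(BJ)/def2-SVP, 3.3 eV. Charge moves between the partners as well: partner B has given up 0.34 e of charge at the transition state, and partner A has taken up 0.34 e of charge at the transition state. The calculation sets a charge of -0.35 e on C1 at the reactant end of the path beside a charge of -0.21 e on C1 at the transition state. The methoxy-bearing carbon has a charge of 0.06 e on C3 at the reactant end of the path and a charge of 0.11 e on C3 at the transition state.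

And what does all of this cost? The bill opens with 20.5 kcal/mol of electronic energy to distort partner A into its transition-state shape at B3LYP-D3(BJ)/def2-SVP in the gas phase. Next on the bill come 12.4 kcal/mol of electronic energy to distort partner B into its transition-state shape at B3LYP-D3(BJ)/def2-SVP in the gas phase. Against that stands an electronic interaction energy of -20.7 kcal/mol between the two distorted partners at the transition state at B3LYP-D3(BJ)/def2-SVP in the gas phase. Closing the ring brings a reaction energy of -19.0 kcal/mol in electronic energy between the minima at the two ends of the path at ωB97M-V/def2-TZVP//B3LYP-D3(BJ)/def2-SVP in the gas phase. Counted from the separated molecules, the step shows a 12.1 kcal/mol barrier in electronic energy above the separated molecules at B3LYP-D3(BJ)/def2-SVP in the gas phase. From the complex, the step faces a 25.4 kcal/mol barrier in electronic energy above the complex of the two partners at ωB97M-V/def2-TZVP//B3LYP-D3(BJ)/def2-SVP in the gas phase. The blind forecast of 21.0 kcal/mol for the barrier in electronic energy above the complex of the two partners at ωB97M-V/def2-TZVP//B3LYP-D3(BJ)/def2-SVP in the gas phase lies 4.4 kcal/mol under the calculated value.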